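Let us start with what sits on and next to the reacting atoms of `COC(OC)[C:2](=[C:10]=[O:4])[C:8](C)=[O:5]`. C2 carries a dimethoxymethyl group and is double-bonded to the ketene carbon C10, which is double-bonded in turn to O4. C2 is also joined to C8, and C8 bears a methyl group and the acyl oxygen O5. The two ends we care about on this molecule are O5 and C10, with C8 and C2 lying between them. The partner is `CO[C:1]#[CH:9]`, with a triple bond between C1 and C9. C1 carries the methoxy group and C9 carries the hydrogen.

Two ends on one molecule and two carbons on the other give us two ways to pair them. One pairing is drawn as `COC(OC)[C:2](=[C:10]=[O:4])[C:8](C)=[O:5].CO[C:1]#[CH:9]>>COC(OC)[c:2]1[c:10](=[O:4])[c:1](OC)[cH:9][o:5][c:8]1C`, where C10-C1 and O5-C9 form. The methoxy-bearing carbon lands on the ketene carbon, and we call this the substituted carbon at ketene carbon path. The other pairing is drawn as `COC(OC)[C:2](=[C:10]=[O:4])[C:8](C)=[O:5].CO[C:1]#[CH:9]>>COC(OC)[c:2]1[c:10](=[O:4])[cH:9][c:1](OC)[o:5][c:8]1C`, where C10-C9 and O5-C1 form. The methoxy-bearing carbon now lands on the acyl oxygen, and we call this the substituted carbon at acyl oxygen path. Either way the product as drawn is a six-membered ring with one ring oxygen. The ring atoms C2, C8, O5 and C10 come from the ketene side, and C1 and C9 come from the partner. In `COc1coc(C)c(C(OC)OC)c1=O` the methoxy group stands on the ring carbon bonded to the carbonyl carbon. In `COc1cc(=O)c(C(OC)OC)c(C)o1` it stands on the ring carbon bonded to the ring oxygen. Let us hold these two drawings side by side for a moment.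

What should the structures alone lead us to think? The forecaster reasoned that C10 would be a hard electrophilic site and O5 the nucleophilic end. It reasoned that the methoxy group would donate into the triple bond and make C9 the electron-rich end and C1 the electrophilic one. The forecaster argued that matching these polarities would join C10 to C9 and O5 to C1. Bonding C10 to C9 should leave positive character on C1 for the methoxy oxygen to stabilise. The rival pairing would put developing positive charge on C9 with no donor to help. The forecaster expected that the substituted carbon at acyl oxygen path would have the lower barrier. The forecaster guessed a size for the gap as well.

Barriers are counted from the separated molecules; unless something else is named they are given in electronic energy, in the gas phase, at ωB97M-V/def2-TZVP//B3LYP-D3(BJ)/def2-SVP. The order of the two barriers comes next. The blind forecast that the substituted carbon at acyl oxygen path would have the lower barrier holds: the barrier in electronic energy above the separated molecules at ωB97M-V/def2-TZVP//B3LYP-D3(BJ)/def2-SVP in the gas phase on the substituted carbon at ketene carbon path, 27.2 kcal/mol, is higher than that on the substituted carbon at acyl oxygen path, 13.2 kcal/mol. The blind forecast of 6.0 kcal/mol for the gap by which the substituted carbon at acyl oxygen path would lie below the other, both barriers taken in electronic energy above the separated molecules at ωB97M-V/def2-TZVP//B3LYP-D3(BJ)/def2-SVP in the gas phase, came out 8.0 kcal/mol too small. In the calculation, the barrier in electronic energy above the separated molecules at ωB97M-V/def2-TZVP//B3LYP-D3(BJ)/def2-SVP in the gas phase of the substituted carbon at acyl oxygen path lies 14.0 kcal/mol below that of the substituted carbon at ketene carbon path. The substituted carbon at acyl oxygen path is favoured over the substituted carbon at ketene carbon path, of the paths computed.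

We turn now to the two saddle points and take them one path at a time. Bond orders are Wiberg bond orders in the IAO basis, at B3LYP-D3(BJ)/def2-SVP. What do the forming bonds look like on the substituted carbon at ketene carbon path? There, O5-C9 stands at 21% of its change in bond order at the transition state of the substituted carbon at ketene carbon path, and C10-C1 stands at 32% of its change in bond order. We ask the same question of the substituted carbon at acyl oxygen path. Here, O5-C1 stands at 4% of its change in bond order at the transition state of the substituted carbon at acyl oxygen path, and C10-C9 stands at 32% of its change in bond order. C10-C9 is further along than O5-C1 at the transition state of the substituted carbon at acyl oxygen path.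

Now we set the two saddle points side by side. The mean share of their change in bond order that the two forming bonds have made at the transition state of the substituted carbon at acyl oxygen path, 18%, is smaller than that at the transition state of the substituted carbon at ketene carbon path, 27%. What about the synchronicity? The synchronicity at the transition state of the substituted carbon at ketene carbon path, 0.81, is larger than that at the transition state of the substituted carbon at acyl oxygen path, 0.22. And where do they stand along the way from reactants to products? The transition state is early in both paths.

The two drawn products still need their energies. The reaction energy in electronic energy between the separate, relaxed molecules of the two sides at ωB97M-V/def2-TZVP//B3LYP-D3(BJ)/def2-SVP in the gas phase on the substituted carbon at ketene carbon path, -60.6 kcal/mol, is higher than that on the substituted carbon at acyl oxygen path, -71.7 kcal/mol. One last pair of barriers remains on the board. The barrier in electronic energy above the separated molecules at B3LYP-D3(BJ)/def2-SVP in the gas phase on the substituted carbon at ketene carbon path, 19.9 kcal/mol, is higher than that on the substituted carbon at acyl oxygen path, 6.3 kcal/mol.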